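Given the drawn reaction `[C@@H]1(CO)[C@H]([C@@H]([C@H]([C@@H](O1)NC(=O)c1c(ccs1)[C:9]#[CH:7])O)O)O.[N-:4]=[N+:6]=[N:5]Cc1ccc(cc1)F>>c1(F)ccc(cc1)C[n:5]1[cH:7][c:9](-c2c(C(N[C@@H]3O[C@@H]([C@H]([C@@H]([C@H]3O)O)O)CO)=O)scc2)[n:4][n:6]1`, how high is the barrier and how long are the forming bonds at the saddle point?

The reaction is a cycloaddition of an azide to a terminal alkyne that gives the 1,4-triazole.

In the substrate, C9 is bonded to the thiophene ring and C7 is the terminal alkyne carbon, bearing hydrogen. The neighbouring ring carbon bears an amide whose nitrogen carries a sugar ring. In the fluorobenzyl azide, N5 carries the benzyl group, N6 is the central nitrogen and N4 is the terminal one. In the product, C7-N5 and C9-N4 are new bonds, and N4, N6, N5, C7 and C9 make up the triazole ring.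

The forecaster had the drawings, the changing bonds, the method and the questions, but no number. The forecaster reasoned that the azide would have to bend away from linearity. It expected the alkyne to bend at both carbons too. It thought this distortion should be the main source of the barrier. It expected orbital interaction to recover only part of that cost. The forecaster reasoned that the thienyl group with its neighbouring amide carbonyl should lower the barrier slightly against a simple alkyl alkyne. The forecaster reasoned that contacts between the azide and the sugar hydroxyl or amide groups could offset some of the barrier in the gas phase. It concluded that the barrier should lie a little below that of small model systems.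

The forecaster reasoned that N4 could approach closely and that C9 should gain stabilization from the aryl ring. It expected C9-N4 to be the shorter of the forming bonds at the transition state. It expected C7-N5 to be the longer one, since N5 would have to rehybridize more with its benzyl group.

The structures and energies are those of a neural network potential, OrbMol v2. The potential imitates ωB97M-V/def2-TZVPD. A small network taught on similar steps at the potential's target DFT level corrected geometries and energies alike.

The measure is gas-phase electronic energy, from the separated molecules.

For the whole step the computation returns a -76.6 kcal/mol reaction energy between the isolated, relaxed molecules of the two sides. The computed step has a barrier that comes to 12.4 kcal/mol. The blind forecast of 19.0 kcal/mol for the barrier lies 6.6 kcal/mol over the calculated value. The barrier comes from one initial conformer.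

Bond orders (Wiberg) and charges come from GFN2-xTB. The computed structure shows C7-C9 with a bond order of 2.53 in the transition state, N5-N6 with a bond order of 1.46 and N6-N4 with a bond order of 2.09. The new bonds appear as C7-N5 with a bond order of 0.27 and C9-N4 with a bond order of 0.24.

The product has C7-N5 of length 1.35 Å at the path's product end and a C9-N4 distance of 1.36 Å at the path's product end. Back at the transition state, the computed structure shows C7-N5 of length 2.10 Å at the saddle point. The guess of 2.20 Å for C7-N5 is 0.10 Å longer than the calculated value. The partner bond comes in with a C9-N4 distance of 2.19 Å at the saddle point. The forecast of 2.03 Å for C9-N4 is 0.16 Å shorter than the calculated value. The guess that C9-N4 would be the shorter forming bond and C7-N5 the longer did not hold.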